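Two bonds have to be made in `Cl[C:6]#[N+:7][N-:5]c1ccccc1.NC(=O)[CH:1]=[CH2:8]>>NC(=O)[C@H:1]1[C:6](Cl)=[N:7][N:5](c2ccccc2)[CH2:8]1`: C6-C1 and N5-C8. Neither exists in the reactants, and each joins one end of the three-atom chain C6, N7, N5 to one carbon of the alkene C1-C8. In `Cl[C:6]#[N+:7][N-:5]c1ccccc1`, C6 carries a chlorine, N7 has a formal positive charge, and N5 has a formal negative charge and the phenyl group. The two formal charges cancel, so the molecule is neutral overall. In `[CH2:8]=[CH:1]C(N)=O`, C1 bears the primary amide group and C8 is the methylene end of the double bond.

Nothing leaves in this step: the chlorine stays on C6, the phenyl group stays on N5 and the amide group stays on C1. C1-C8 drops to a single bond, which the drawing shows directly. The link between N7 and N5 is drawn single on both sides of the arrow. The carbon-nitrogen triple bond of the drawing ends as a carbon-nitrogen double bond in the product, and the formal charges are gone. `NC(=O)[C@@H:1]1[CH2:8][N:5](c2ccccc2)[N:7]=[C:6]1Cl` contains a ring of five atoms, running C1, C6, N7, N5, C8 and back to C1. The pairing as drawn places the amide-bearing carbon next to the chlorine-bearing carbon, and the methylene carbon next to the phenyl-bearing nitrogen. C1 is a stereocentre in the product as drawn.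

At the saddle point between the two sides, the amide carbonyl group is s-cis to the reacting C1-C8 double bond. What the drawing leaves open is the height of that saddle point.

Each number in a solvent rests on single points at the gas-phase geometries, in electronic energy at B3LYP-D3(BJ)/def2-SVP, and is set against the gas phase; the barrier is counted from the complex of the two partners; up to 0.5 kcal/mol counts as about the same. The calculation gives the step a barrier of 5.5 kcal/mol in the gas phase. With the conductor-like model, acetonitrile lowers the barrier by 1.0 kcal/mol; toluene lowers it by 0.4 kcal/mol: the second counts as about the same as in the gas phase. With SMD, acetonitrile lowers the barrier by 1.1 kcal/mol; toluene lowers it by 0.6 kcal/mol. Which of the two continuum models is used, the conductor-like one or SMD, moves the barrier by no more than 0.5 kcal/mol for either solvent. The charges are IAO charges. The labelled atoms are C1 and C8, the two alkene carbons of the amide partner, and C6, N7 and N5, the chain of the chlorine-bearing partner; at these atoms C6-C1 and N5-C8 form and C1-C8 drops to a single bond. The labelled atoms bear 0.13 e less charge, whatever its sign, at the transition state than at the reactant end of the path. Of every 100 steps computed alike whose labelled atoms bear over 0.10 e less charge, signs aside, at the transition state, acetonitrile in the conductor-like model lowers the barrier in 31, leaves it about the same in 35 and raises it in 34: this step is one of the 31 with the lower barrier; in SMD acetonitrile lowers this step's barrier.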